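I read the step off the drawing: `Clc1ccc([CH:8]=[N+:2]=[N-:3])cc1.c1coc(C[C:7]#[CH:4])n1>>Clc1ccc([C@@H:8]2[N:2]=[N:3][C:7](Cc3ncco3)=[CH:4]2)cc1`. Two bonds have to form, C8-C4 and N3-C7. No bond breaks outright. C8-N2 drops to a single bond, and C4-C7 drops to a double bond.

As drawn, from left to right, this step is a 1,3-dipolar cycloaddition of a diazo compound to an alkyne.

Now I check the atoms one by one. C8 carries the chlorinated benzene ring and one hydrogen. C7 carries a methylene group, and that methylene is joined to the oxazole ring. C4 is the alkyne end and keeps its hydrogen. N2 has a formal positive charge and N3 a formal negative one. Both are neutral in the product. There, C8 is bonded to N2 and C4, and N3 is bonded to N2 and C7. I have the connectivity, so I turn to the path.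

At the saddle point the reacting atoms C8, N2, N3, C7 and C4 form a ring of five atoms. That saddle point and the minima on both sides were optimised at B3LYP-D3(BJ)/def2-SVP. The other two levels, B3LYP-D3(BJ)/6-31G(d) and M06-2X/6-311+G(d,p), are single points on those geometries.

Three questions are open. How far does the barrier shift from level to level? How high does it stand at each level? What is the reaction energy at each?

Unless the sentence names something else, read every energy as electronic energy at B3LYP-D3(BJ)/def2-SVP in the gas phase and every barrier as measured from the separated molecules.

I take the shifts before the barriers. I begin with the level that differs from the geometry's own in the basis set alone. Going from B3LYP-D3(BJ)/def2-SVP to B3LYP-D3(BJ)/6-31G(d)//B3LYP-D3(BJ)/def2-SVP, in electronic energy in the gas phase, lowers the barrier, counted from the separated molecules, by 1.7 kcal/mol. Now I change functional and basis set at once. Going from B3LYP-D3(BJ)/def2-SVP to M06-2X/6-311+G(d,p)//B3LYP-D3(BJ)/def2-SVP, in electronic energy in the gas phase, raises the barrier, counted from the separated molecules, by 3.4 kcal/mol.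

Now the barriers, and I set down the geometry's own level as my anchor. The calculation has a barrier that comes to 12.3 kcal/mol above the separated molecules, in electronic energy at B3LYP-D3(BJ)/def2-SVP in the gas phase. In the same order of levels, next stands a barrier that comes to 10.6 kcal/mol above the separated molecules, in electronic energy at B3LYP-D3(BJ)/6-31G(d)//B3LYP-D3(BJ)/def2-SVP in the gas phase. I finish this question with a barrier that comes to 15.7 kcal/mol above the separated molecules, in electronic energy at M06-2X/6-311+G(d,p)//B3LYP-D3(BJ)/def2-SVP in the gas phase.

Last, I go to the far end of the path, the product. My anchor here is a reaction energy that comes to -52.4 kcal/mol between the separate, relaxed molecules of the two sides, in electronic energy at B3LYP-D3(BJ)/def2-SVP in the gas phase. Next comes a reaction energy that comes to -56.5 kcal/mol between the separate, relaxed molecules of the two sides, in electronic energy at B3LYP-D3(BJ)/6-31G(d)//B3LYP-D3(BJ)/def2-SVP in the gas phase. I close with a reaction energy that comes to -52.5 kcal/mol between the separate, relaxed molecules of the two sides, in electronic energy at M06-2X/6-311+G(d,p)//B3LYP-D3(BJ)/def2-SVP in the gas phase.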